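`C[N+:5]([B-:2](F)(F)[CH2:8][C:9](C(F)F)=[CH2:3])=[CH2:1]`

C3-C1 has to form and C8-B2 has to break in `C[N+:5]([B-:2](F)(F)[CH2:8][C:9](C(F)F)=[CH2:3])=[CH2:1]>>C[N:5]([B:2](F)F)[CH2:1][CH2:3][C:9](C(F)F)=[CH2:8]`. As drawn, from left to right, this step is a transfer of the allyl group from boron to the imine carbon within the adduct of an allylborane with an imine, over a ring of six, giving an aminoborane. The reactant is one overall neutral molecule with two formal charges on bonded atoms: plus on N5 and minus on B2. N5 bears a methyl group and is double-bonded to C1, a methylene end. B2 bears two fluorines and the methylene carbon C8. C8 is joined to C9, which carries the difluoromethyl group and is double-bonded to C3, another methylene end. C1 and C3 are the two termini of the open chain C1, N5, B2, C8, C9, C3. In the product, the new C3-C1 bond makes C1 and C3 a two-carbon link between N5 and C9. N5-C1 drops to a single bond, C3-C9 drops to a single bond, and C9-C8 rises to a double bond, with C8 as the new methylene end. B2 bears two fluorines and N5, and the formal charges are gone. Barriers from the reactant at its lowest located minimum, in electronic energy, in the gas phase, on geometries optimised at B3LYP-D3(BJ)/def2-SVP. From B3LYP-D3(BJ)/def2-SVP to B3LYP-D3(BJ)/def2-TZVP this step's barrier goes from 7.5 kcal/mol to 8.9 kcal/mol: by +1.4 kcal/mol. In its class 192 steps are computed alike, median move +1.4 kcal/mol; eight of ten moves range from +1.0 kcal/mol to +1.9 kcal/mol: this step lies inside that span. The B3LYP-D3(BJ)/def2-TZVP barrier of a next step computed alike is estimated from its B3LYP-D3(BJ)/def2-SVP barrier by adding the class's median, and 0.5 kcal/mol is the allowance: eight of ten or more of the counted steps lay inside. With no median added, this step's two barriers, 7.5 kcal/mol and 8.9 kcal/mol, are 1.4 kcal/mol apart; the median puts the sum at 8.9 kcal/mol, a distance of 0.0 kcal/mol: within the allowance. This step belongs to the 192 steps counted.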